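The formyl member: `[CH:7]#[N+:1][NH-:9].C[C:2](C)=[CH:3]C=O>>C[C:2]1(C)[CH:7]=[N:1][NH:9][C@H:3]1C=O`. The cyano member: `[CH:7]#[N+:1][NH-:9].C[C:2](C)=[CH:3]C#N>>C[C:2]1(C)[CH:7]=[N:1][NH:9][C@@H:3]1C#N`. Each of the two reactions drawn here, read from left to right, is a 1,3-dipolar cycloaddition of a nitrile imine to an alkene.

A single group separates the two structures: a formyl group in the formyl member, a cyano group in the cyano member. The nitrile imine is the same molecule in each reaction, a chain of C7, N1 and N9 with a formal positive charge on N1 and a formal negative charge on N9. Its partner is an alkene with the double bond C2-C3, two methyl groups on C2, and one hydrogen and the changed group on C3. In each member, two bonds form, C7-C2 and N9-C3, and none breaks as drawn. C7-N1 drops to a double bond, and C2-C3 drops to a single bond. The changed group stands directly on C3, an atom that gains a bond. Each product is a ring of five atoms, C2, C7, N1, N9 and C3, which keeps the formyl or cyano group on C3.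

The energies in both media rest on the geometries optimised in the gas phase; no lower barrier is named where the two lie within 1.0 kcal/mol; the numbers compared are electronic energies at B3LYP-D3(BJ)/def2-SVP; both members' barriers are counted from the separated molecules. In the gas phase one finds a barrier of 2.7 kcal/mol for the formyl member and of 5.1 kcal/mol for the cyano member: the formyl member has the lower barrier, by 2.4 kcal/mol. In a conductor-like polarizable continuum model of acetonitrile the calculation gives 3.9 kcal/mol for the formyl member and 7.0 kcal/mol for the cyano member, a gap of 3.1 kcal/mol with the formyl member as the lower. With the change of medium the formyl member's barrier moves by +1.2 kcal/mol and the cyano member's by +1.9 kcal/mol; the cyano member's barrier less the formyl member's makes a gap of +2.4 kcal/mol before the change and of +3.1 kcal/mol after, a move of 0.7 kcal/mol. Taking the counted pairs of the class together, 52 pairs of 65 reactions, the sizes of the moves have these medians: 2.4 kcal/mol for a barrier, 0.4 kcal/mol for a gap; for eight of ten gaps the move is 1.1 kcal/mol or less; of the 33 pairs whose gap is called in the gas phase, the order in the conductor-like model of acetonitrile is the same in 31, the reverse in none and too close to call in 2; this pair is one of those counted. If a further pair of this class is in question, carry the gap over from the gas phase to the conductor-like model of acetonitrile unchanged and allow 1.1 kcal/mol, which covers eight cases of ten; the barriers themselves move at least twice as far: 2.4 kcal/mol in the median against 0.4 kcal/mol; these numbers are on the change of medium alone, not on how true the continuum model is. Here the gap moves by 0.7 kcal/mol, which is within the allowance of 1.1 kcal/mol; and the order stands: the lower barrier is the formyl member's in the gas phase and in the conductor-like model of acetonitrile.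

How often such an estimate holds was counted on some computed cases of the class; for further cases it may hold less often.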